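Notes to self: one saddle point, several levels. The step as drawn: `CC(=O)[CH:6]=[N+:3]=[N-:2].C/[CH:5]=[N:9]/c1ccc(F)cc1>>CC(=O)[C@H:6]1[N:3]=[N:2][N:9](c2ccc(F)cc2)[C@@H:5]1C`.

Look at what sits on the reacting atoms. On the left, C6 carries one hydrogen and the acetyl group and is double-bonded to N3, which has the formal positive charge; N2, at the end of that chain, has the formal negative charge. In the second molecule, C5 carries one hydrogen and a methyl group and is double-bonded to N9, and N9 carries the phenyl ring, with its fluorine para to N9. On the right, the atoms C6, N3, N2, N9 and C5 are closed, in that order, into a ring of five atoms. Two bonds form: C6-C5 and N2-N9. C6-N3 drops to a single bond, and C5-N9 drops to a single bond. C6 keeps the acetyl group, C5 keeps the methyl group, and both are drawn as stereocentres in the product.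

The step drawn here, read from left to right, is a 1,3-dipolar cycloaddition of a diazo compound to an imine.

At the saddle point the reacting atoms form a ring of five atoms, and the carbonyl group on C6 is s-trans. That saddle point and the minima on both sides were optimised at B3LYP-D3(BJ)/def2-SVP in gas phase. Every other level on this page is a single point on those geometries.

What is open? How high is the barrier at the level of the geometry, and how far from that number does each single point land? And what does the reaction energy read at each level?

Unless something else is named, barriers are counted from the separated molecules and given in electronic energy, in the gas phase, at B3LYP-D3(BJ)/def2-SVP.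

Shifts go down first, in an order I keep for the whole page. Start with the level that changes the basis set as well as the functional. With B3LYP-D3(BJ)/def2-SVP as the reference, M06-2X/6-31G(d)//B3LYP-D3(BJ)/def2-SVP gives a barrier, counted from the separated molecules, that is 1.1 kcal/mol higher, in electronic energy in the gas phase. Now a different functional on the basis set of the geometry. With B3LYP-D3(BJ)/def2-SVP as the reference, PBE0-D3(BJ)/def2-SVP//B3LYP-D3(BJ)/def2-SVP gives a barrier, counted from the separated molecules, that is 1.2 kcal/mol lower, in electronic energy in the gas phase. The basis set stays, and the functional changes once again. With B3LYP-D3(BJ)/def2-SVP as the reference, ωB97X-D/def2-SVP//B3LYP-D3(BJ)/def2-SVP gives a barrier, counted from the separated molecules, that is 2.0 kcal/mol higher, in electronic energy in the gas phase.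

Now the barriers themselves, in the same order, with the reference at the head of the list. The reference entry is a barrier of 17.4 kcal/mol above the separated molecules, in electronic energy at B3LYP-D3(BJ)/def2-SVP in the gas phase. The first single point carries a barrier of 18.5 kcal/mol above the separated molecules, in electronic energy at M06-2X/6-31G(d)//B3LYP-D3(BJ)/def2-SVP in the gas phase. The second has a barrier of 16.2 kcal/mol above the separated molecules, in electronic energy at PBE0-D3(BJ)/def2-SVP//B3LYP-D3(BJ)/def2-SVP in the gas phase. The third has a barrier of 19.4 kcal/mol above the separated molecules, in electronic energy at ωB97X-D/def2-SVP//B3LYP-D3(BJ)/def2-SVP in the gas phase.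

Last, the two ends of the equation: the two separate molecules on the left, the ring on the right. The order of levels stays as before. For the reference I write down a reaction energy that comes to -20.6 kcal/mol between the separate, relaxed molecules of the two sides, in electronic energy at B3LYP-D3(BJ)/def2-SVP in the gas phase. The first single point has a reaction energy that comes to -24.9 kcal/mol between the separate, relaxed molecules of the two sides, in electronic energy at M06-2X/6-31G(d)//B3LYP-D3(BJ)/def2-SVP in the gas phase. The second has a reaction energy that comes to -29.3 kcal/mol between the separate, relaxed molecules of the two sides, in electronic energy at PBE0-D3(BJ)/def2-SVP//B3LYP-D3(BJ)/def2-SVP in the gas phase. The third closes the page with a reaction energy that comes to -27.8 kcal/mol between the separate, relaxed molecules of the two sides, in electronic energy at ωB97X-D/def2-SVP//B3LYP-D3(BJ)/def2-SVP in the gas phase.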